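`c1cncc(-c2c[cH:11][cH:7][cH:10][c:8]2[O:5][CH2:9][CH:4]=[CH2:2])c1>>C1=C(c2cccnc2)[C:8](=[O:5])[C@@H:10]([CH2:2][CH:4]=[CH2:9])[CH:7]=[CH:11]1`

`COCc1c[cH:11][cH:7][cH:10][c:8]1[O:5][CH2:9][CH:4]=[CH2:2]>>COCC1=C[CH:11]=[CH:7][C@H:10]([CH2:2][CH:4]=[CH2:9])[C:8]1=[O:5]`

The pair shown is made of two reactions of a single class: from left to right as drawn, a Claisen-type [3,3]-sigmatropic rearrangement of an allyl vinyl or allyl aryl ether, sulfide or amine each time.

The two structures differ in one group: the 3-pyridyl member carries a 3-pyridyl ring where the methoxymethyl member carries a methoxymethyl group, bound through its methylene carbon. On the left-hand side of each reaction stands a benzene ring with the ether oxygen O5 on C8; from O5 an allyl chain runs through C9 and C4 to the terminal carbon C2. C10 is the ring carbon bonded to C8 that bears a hydrogen. On the right-hand side stands a six-membered ring ketone, with O5 as the carbonyl oxygen on C8, and C10 is a saturated ring carbon bearing the allyl chain through C2.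

The bond changes are the same in both reactions. C10-C2 forms as a new bond, and O5-C9 breaks. C8-O5 rises to a double bond, C9-C4 rises to a double bond, and C4-C2 drops to a single bond. In the ring, C10-C8 and C10-C7 each drop to a single bond, and C7-C11 rises to a double bond.

The changed group stands on the ring neighbour of C8 other than C10, an unlabelled carbon two ring bonds from C10. On the left-hand side that carbon belongs to the benzene ring, beside the oxygen-bearing C8; on the right-hand side it stands beside the carbonyl carbon C8 and is double-bonded to the next ring carbon, which has no label.

Which member has the lower, that is the more negative, reaction energy is said only for differences above 1.0 kcal/mol; the four numbers rest on the structures optimised at B3LYP-D3(BJ)/def2-SVP; both reaction energies are defined alike: the difference between the reactant and the product, each at its lowest located minimum, with the left-hand side subtracted; what is compared throughout is the electronic reaction energy in the gas phase.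

The 3-pyridyl member's reaction energy at M06-2X/def2-TZVP amounts to 12.1 kcal/mol, the methoxymethyl member's to 10.9 kcal/mol: the methoxymethyl member is lower in reaction energy by 1.2 kcal/mol.

The reaction energies at ωB97M-V/def2-TZVP are 9.3 kcal/mol (the 3-pyridyl member) and 7.7 kcal/mol (the methoxymethyl member), so that the methoxymethyl member lies 1.6 kcal/mol lower.

The difference, the methoxymethyl member's reaction energy less the 3-pyridyl member's, is what a formal exchange would cost or give: the methoxymethyl member's reaction forwards together with the 3-pyridyl member's backwards.

Putting ωB97M-V/def2-TZVP in place of M06-2X/def2-TZVP shifts the 3-pyridyl member's reaction energy by -2.8 kcal/mol and the methoxymethyl member's by -3.2 kcal/mol; that takes the difference from -1.2 kcal/mol to -1.6 kcal/mol: a change of 0.4 kcal/mol.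

For this class the count runs over 1,459 pairs, which draw on 1,490 reactions: one reaction energy shifts by 2.6 kcal/mol and a pair's difference by 0.3 kcal/mol (median sizes); in eight pairs out of ten the difference changes by 0.5 kcal/mol at most; a lower member is named at M06-2X/def2-TZVP in 1,037 pairs; at ωB97M-V/def2-TZVP that member stays lower in 982, gives way in none, and the call is too close in 55; this pair was itself counted.

If the pair is a new one of this class, the difference at M06-2X/def2-TZVP serves as the estimate at ωB97M-V/def2-TZVP, to within 0.5 kcal/mol eight times out of ten; in 982 of the 1,037 ranked pairs the lower member stays the same; the 0.3 kcal/mol of a difference compares with 2.6 kcal/mol for a reaction energy on its own: at least double; agreement between the two settings is counted; the accuracy of either level is a separate matter.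

This pair: a change of 0.4 kcal/mol in the difference, within the 0.5 kcal/mol that covers eight pairs in ten; the ranking is the same both times: the methoxymethyl member lies lower at M06-2X/def2-TZVP and at ωB97M-V/def2-TZVP.

How often such an estimate holds was counted on some computed cases of the class; for further cases it may hold less often.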